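How does this nitrile sulfide end up in a ring with the alkyne, and where along the way is the top of the climb?

Good question, and it helps to take it slowly, starting from the structures. Let us begin at the reactant end of the path, with the two molecules as they stand on the left of the reaction: `COC(OC)[C:4]#[N+:5][S-:6].C[C:1]#[C:8]C(F)F>>COC(OC)[c:4]1[n:5][s:6][c:8](C(F)F)[c:1]1C`.

Read the left side atom by atom. In the first molecule, C4 carries a carbon with two methoxy groups on it, and C4 is triple-bonded to N5. N5 has a formal plus charge and is joined to S6, which has a formal minus charge. In the second molecule, C1 and C8 are joined by a triple bond. C1 carries a methyl group, and C8 carries a difluoromethyl group.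

Now read the right side. The drawn product has a five-membered ring. Walking round it, you meet C4, N5, S6, C8 and C1, and then C4 again. The methyl group is still on C1, the difluoromethyl group is still on C8, and N5 and S6 are still neighbours.

Comparing the two sides gives the list of bonds to watch. Two bonds form: C4-C1 and S6-C8. C4-N5 and C1-C8 are triple in the drawing on the left and ring bonds on the right.

The step drawn here, read from left to right, is a 1,3-dipolar cycloaddition of a nitrile sulfide to an alkyne.

Two conventions are needed for the numbers. What follows is electronic energy at B3LYP-D3(BJ)/def2-SVP in the gas phase wherever nothing else is named, with each barrier counted from the complex of the two partners. By bond order is meant the Wiberg bond order in the IAO basis, by charge the IAO charge.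

Where on the path does the transition state lie? The transition state comes at 23% of the stretch of the path in which the bonds change, and judged by how far the bond changes have come, the transition state is early.

How high is the climb to it? The calculation gives a barrier in electronic energy above the complex of the two partners at B3LYP-D3(BJ)/def2-SVP in the gas phase that comes to 16.1 kcal/mol. Right beside it stands a barrier in electronic energy above the complex of the two partners at ωB97M-V/def2-TZVP//B3LYP-D3(BJ)/def2-SVP in the gas phase that comes to 17.2 kcal/mol.

Look now at C4 with C1 and at S6 with C8, the atoms of the two new bonds: at 26% of the stretch of the path in which the bonds change the electronic energy at B3LYP-D3(BJ)/def2-SVP in the gas phase is 16.1 kcal/mol above the complex of the two partners, with C4-C1 at 2.31 Å (bond order 0.26), S6-C8 at 2.71 Å (0.24).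

Do the two new bonds change together or one after the other? Along the path the bonds change in one stage, and at the transition state, C4-C1 and S6-C8 are about equally far along. Across the stretch, C4-C1 is half changed at 45% of the stretch of the path in which the bonds change, and S6-C8 is half changed at 50% of that stretch.

Then turn back to the same four atoms, C4, C1, S6 and C8: at 73% of the stretch of the path in which the bonds change the electronic energy at B3LYP-D3(BJ)/def2-SVP in the gas phase is 29.1 kcal/mol below the complex of the two partners, with C4-C1 at 1.58 Å (bond order 1.02), S6-C8 at 2.20 Å (0.87).

At 73% of that stretch the path is not yet at its end: the energy there lies 42.7 kcal/mol above the minimum at the product end of the path. The step has a reaction energy of -71.8 kcal/mol in electronic energy between the minima at the two ends of the path at B3LYP-D3(BJ)/def2-SVP in the gas phase. On the same geometries the more reliable ωB97M-V/def2-TZVP gives this step a reaction energy of -80.9 kcal/mol.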